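The question is how high the barrier of this step stands, how long the two forming bonds are at the transition state, and where on the path that transition state lies.

The forecaster saw the drawn reaction, `COC[N:3]=[N+:5]=[N-:7].Fc1cc(F)cc([C:2]#[CH:6])c1>>COC[n:3]1[n:5][n:7][c:2](-c2cc(F)cc(F)c2)[cH:6]1`. It saw no number of the calculation, and it had only the groups and the atoms to reason from. As drawn, from left to right, this step is a 1,3-dipolar cycloaddition of an azide to an alkyne. Partner A is `COC[N:3]=[N+:5]=[N-:7]`, which bears N3, N5 and N7, and partner B is `[CH:6]#[C:2]c1cc(F)cc(F)c1`, which bears C2 and C6. In the drawing, N3 carries the methoxymethyl group, C2 carries the difluorophenyl ring and C6 carries a hydrogen. The bonds N3-C6 and N7-C2 form, and the product holds a ring of five atoms.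

The forecaster reasoned that neither partner was strongly activated, and it guessed its barrier from that. The forecaster thought the difluorophenyl ring would draw electron density from the alkyne and, mistakenly, that this would activate C2, whereas an acceptor ring makes the far carbon, C6, the electrophilic one. The forecaster also mistook N7 for the nucleophilic end, which in an azide is the substituted nitrogen, N3, and so it expected N7-C2 to be slightly more advanced than N3-C6. Both forming bonds should still be long at the transition state. The forecaster argued that closing the ring should release much energy, and it concluded that the transition state should come early.

Now the geometry. The optimised saddle point carries a single imaginary frequency of 409i cm-1, and the path has a single stage. At the bond to the unsubstituted alkyne carbon, the calculation has an N3-C6 distance of 2.13 Å at the transition state. The forecast of 2.25 Å for N3-C6 was 0.12 Å too long, which counts as a hit. The other new bond comes to an N7-C2 distance of 2.27 Å. The forecast of 2.18 Å for N7-C2 was 0.09 Å too short, which counts as a hit. Side by side, N3-C6 at the transition state, 2.13 Å, is shorter than N7-C2, 2.27 Å. By these lengths, the guess that N7-C2 would be slightly more advanced does not hold. The ring closes with an N3-C6 distance of 1.36 Å at the product end of the path and an N7-C2 distance of 1.37 Å.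

How far have the bonds come at the saddle point? By bond order is meant the Wiberg bond order in the IAO basis, by charge the IAO charge, at B3LYP-D3(BJ)/def2-SVP. The new bonds stand with N3-C6 with a bond order of 0.30 at the transition state and N7-C2 with a bond order of 0.26. Inside the two partners stand N3-N5 with a bond order of 1.43, N5-N7 with a bond order of 2.17 and C6-C2 with a bond order of 2.49. N3-C6 has made 24% of its change in bond order, and N7-C2 has made 20% of its change in bond order. On average the two forming bonds stand at 22% of their change in bond order, with a synchronicity of 0.90 at the transition state. On the position of the saddle point along the path: the blind forecast that the transition state would be early holds: the saddle point is early.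

The energies remain. The setting, unless another is named: electronic energy, ωB97M-V/def2-TZVP//B3LYP-D3(BJ)/def2-SVP, the gas phase, with a barrier measured from the complex of the two partners. Between the frontier orbitals of the two molecules, the gap from the HOMO of partner A to the LUMO of partner B at B3LYP-D3(BJ)/def2-SVP, 5.8 eV, is smaller than the gap from the HOMO of partner B to the LUMO of partner A at B3LYP-D3(BJ)/def2-SVP, 6.1 eV. As for charge, partner A has given up 0.04 e of charge at the transition state, and partner B has taken up 0.04 e of charge at the transition state. The closure of the ring ends at a -69.6 kcal/mol reaction energy in electronic energy between the minima at the two ends of the path at ωB97M-V/def2-TZVP//B3LYP-D3(BJ)/def2-SVP in the gas phase. Distortion comes next: the electronic distortion energy of partner A at B3LYP-D3(BJ)/def2-SVP in the gas phase, 17.3 kcal/mol, is larger than that of partner B, 9.1 kcal/mol. The 17.3 kcal/mol of electronic energy to distort partner A, the 9.1 kcal/mol of electronic energy to distort partner B and the electronic interaction energy of -12.3 kcal/mol between them add up to the barrier of 14.1 kcal/mol in electronic energy above the separated molecules at B3LYP-D3(BJ)/def2-SVP in the gas phase. The step itself faces a barrier that comes to 24.0 kcal/mol in electronic energy above the complex of the two partners at ωB97M-V/def2-TZVP//B3LYP-D3(BJ)/def2-SVP in the gas phase. The blind forecast of 20.5 kcal/mol for the barrier in electronic energy above the complex of the two partners at ωB97M-V/def2-TZVP//B3LYP-D3(BJ)/def2-SVP in the gas phase was 3.5 kcal/mol too low.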